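Start with what sits at the reacting atoms in this reaction: `C[Si](C)(C)C[C:5](/[CH:8]=[N:1]/C)=[N+:9]=[N-:4]>>C[Si](C)(C)C[c:5]1[cH:8][n:1](C)[n:4][n:9]1`. As drawn, from left to right, this step is a ring closure of an alpha-diazoimine to a 1,2,3-triazole.

What do you see on the left? C5 is the diazo carbon. It is double-bonded to N9, which carries the formal positive charge, and N9 is double-bonded to the terminal N4, which carries the formal negative charge. C5 also bears a trimethylsilylmethyl group, a methylene joined to a silicon with three methyl groups, and it is bonded to C8. C8 carries one hydrogen and is double-bonded to N1, the imine nitrogen, which bears a methyl group.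

Which atoms have to meet? Read along the chain N1, C8, C5, N9, N4 and you find them at its two ends: the N1-N4 bond forms. What is new on the right? A five-membered ring of C5, C8, N1, N4 and N9, with no formal charges. N1-C8 and C5-N9 drop to single bonds, and C8-C5 rises to a double bond. N1 now bears its methyl group and two ring bonds, one of them to N4.

Both barriers are electronic energies in the gas phase, counted from the reactant at its lowest located minimum, on geometries from B3LYP-D3(BJ)/def2-SVP. This step's barrier is 10.5 kcal/mol at B3LYP/def2-SVP and 11.0 kcal/mol at B3LYP-D3(BJ)/def2-SVP: it moves by +0.5 kcal/mol. For that change the class's median is -0.6 kcal/mol over 80 steps computed alike; eight of ten lie between -1.1 kcal/mol and +0.1 kcal/mol; this step lies over the upper end of that span. A median move of -0.6 kcal/mol is less than the scatter around it: the allowance counts for more than the median; what carries over to a next step computed alike is the barrier at B3LYP/def2-SVP plus the class's median, with an allowance of 0.7 kcal/mol, as an estimate of the barrier at B3LYP-D3(BJ)/def2-SVP: the sum lay that near in eight of ten or more of the steps counted. Taken as it is, this step's barrier at B3LYP/def2-SVP misses the one at B3LYP-D3(BJ)/def2-SVP by 0.5 kcal/mol; with the median added it reads 9.9 kcal/mol and misses by 1.1 kcal/mol: outside the allowance; for this one step adding the median widens the miss. This step belongs to the 80 steps counted.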